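`CC(C)[C:6](c1c(C(F)(F)F)[n+]([O-])c2ccccc2[n+]1[O-])=[O:4].[FeH2:7]<-1<-2(<-[P](C)(CC[NH:5]1CC[P:2]2(C)C)C)<-[C-]#[O+]`

The organic partner is a ketone. Its carbonyl carbon C6 carries an isopropyl group and is bound to a quinoxaline ring, at the carbon next to the one with the trifluoromethyl group, and both ring nitrogens carry an oxide. Its partner is an iron dihydride pincer complex, and here are the ketone and that complex in the step: `CC(C)[C:6](c1c(C(F)(F)F)[n+]([O-])c2ccccc2[n+]1[O-])=[O:4].[FeH2:7]<-1<-2(<-[P](C)(CC[NH:5]1CC[P:2]2(C)C)C)<-[C-]#[O+]>>CC(C)[C@H:6](c1c(C(F)(F)F)[n+]([O-])c2ccccc2[n+]1[O-])[O-:4].[FeH+:7]<-1<-2(<-[C-]#[O+])<-[P:2](C)(C)CC[NH:5]2CC[P]1(C)C`

The step is the shift of a hydride from a pincer complex of iron to a carbonyl group, as far as the ion pair. Reading the metal first: Fe7 holds the hydrides H7a and H7b, and the amine nitrogen N5 carries H5. The ligands of Fe7 at the start include carbon monoxide and an amine pincer with two dimethylphosphino arms. At the start the two drawn molecules form a single complex. Ethylene links join N5 to each phosphorus, P2 among them. A neural network potential named OrbMol v2 produced both energies and geometries. As drawn, C6-H7a forms, and Fe7-H7a breaks. The complex was taken as a singlet throughout.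

The forecaster saw the structures, the type of step, the method and a remark on the start, but no number. The forecaster read the start as an electron-rich, neutral iron dihydride, with H7a opposite H7b and therefore loosely held and strongly hydridic. It judged that the small, donating phosphino arms and the amine kept the metal rich despite the carbon monoxide, and that they left the approach uncrowded. It took the ketone for an unusually electrophilic acceptor, with C6 on a ring of positively polarised nitrogen oxide units near a trifluoromethyl group, and it gave the isopropyl group only modest bulk. H5, it reasoned, could reach O4, organise the ketone and then steady the growing alkoxide. It accepted that charge separation in the gas phase carried a cost and that the vacant site left on iron opposite H7b was a penalty, yet it judged that the tight ion pair and the strong acceptor pointed to a moderately downhill step. From that driving force and the electrostatic attraction it settled on a low barrier and an early saddle point, with the new bond to H7a still long and Fe7-H7a stretched only slightly.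

Now the calculation, geometry first. C6-H7a is 1.64 Å in the transition structure, and Fe7-H7a is 1.64 Å in the transition state. The guess for C6-H7a at the transition state, 1.75 Å, turned out 0.11 Å too long, and on Fe7-H7a at the transition state the forecaster gave 1.62 Å, which is 0.02 Å too short. O4···H5 is 2.13 Å in the transition state, and at the saddle point N5-H5 reads 1.02 Å. O4-C6 is 1.24 Å at the saddle. Fe7-H7b is 1.55 Å in the transition structure, Fe7-N5 stands at 2.07 Å at the transition state. At the saddle point Fe7-P2 comes to 2.19 Å. Bond lengths at the start and the end are left out, as too few were checked.

On the far side of the step, C6 carries the former H7a and O4 is an alkoxide oxygen, while the iron fragment is a cation holding H7b. At the end H7a still bridges to Fe7, a contact that is not drawn. H5 stays on N5, and at the end it holds O4 in an ion pair, and its own move was not followed.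

Then the energies. OrbMol v2 approximates ωB97M-V/def2-TZVPD; a small network trained at this level on like steps corrected the electronic energies. The electronic energies contain no zero-point energy, and a hydrogen moves in this step. The zero is the starting form, in gas-phase electronic energy. The step climbs over a barrier of 13.2 kcal/mol. Only one starting conformer and arrangement of the partners was followed. The forecast of 7.0 kcal/mol for the barrier proved 6.2 kcal/mol too low. The second minimum sits 6.7 kcal/mol above the first, and the guess for the end minus the start, -10.0 kcal/mol, ended up 16.7 kcal/mol too low.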